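The bonds to be broken in `O=[C:6]1[CH2:4][CH2:5][C@@H:1]1F>>O=[C:6]=[CH2:4].F[CH:1]=[CH2:5]` are C4-C5 and C1-C6. Two further bonds change on the way to the right-hand side: C4-C6 rises to a double bond, and C5-C1 rises to a double bond. Each of these two pairs of atoms is already joined by a single bond on the left, and the drawing shows no bond between atoms that start apart.

What is the starting molecule? It is `O=[C:6]1[CH2:4][CH2:5][C@@H:1]1F`, a four-membered ring of carbon atoms. Going round the ring, C6 is joined to C4, C4 to C5, C5 to C1, and C1 back to C6. C6 is the carbonyl carbon, and its oxygen lies outside the ring. C4 and C5 are methylene carbons. C1 carries a fluorine and a hydrogen, and it is the stereocentre of the molecule as drawn.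

What comes out at the other end? Two separate molecules appear. The first is `O=[C:6]=[CH2:4]`, which holds C6 and C4 with the carbonyl oxygen still on C6. The second is `F[CH:1]=[CH2:5]`, which holds C1 and C5 with the fluorine still on C1. The step drawn here, read from left to right, is a [2+2] cycloreversion of a cyclobutanone to a ketene and an alkene.

How is the ring divided? The two breaking bonds, C4-C5 and C1-C6, share no atom. Each ring atom therefore loses one of its ring bonds and keeps the other. C4 stays with C6, and C5 stays with C1. Each product takes one intact side of the ring.

What do the reacting atoms bear? All four of them are ring atoms, and they differ in what they carry. C1, at one end of the breaking bond C1-C6, has the fluorine directly on it. C6, at the other end of that bond, has the carbonyl oxygen. C4 and C5, the two ends of the breaking bond C4-C5, carry two hydrogens each, and they keep these hydrogens in the products. In the alkene, C1 has three neighbours, namely the fluorine, its hydrogen and C5, and it is a stereocentre there no longer.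

At B3LYP-D3(BJ)/def2-SVP in the gas phase: electronic energies, counted from the minimum at the reactant end of the path; a bond's progress is the share made of its change in Wiberg bond order between the path's two ends. This step's barrier is 52.3 kcal/mol and its reaction energy +19.4 kcal/mol. At the saddle point C4-C5 measures 2.48 Å (bond order 0.35) and C1-C6 measures 1.75 Å (bond order 0.59). On the mean the two breaking bonds have come 50% of their way at the saddle point; the 32 steps of its class computed alike show a median of 52%, eight of ten between 49% and 56%: this step lies at the lower edge of that span. Halved at the median of their reaction energies, +22.7 kcal/mol, these steps show a median of 51% at the saddle points of the less uphill half and of 52% in the other half: in this class the two halves do not part clearly; this step is of the less uphill half. Beside two other classes computed alike, from the most downhill on, each with its median reaction energy and the median of how far the bonds have come at its saddle points: 405 steps of the kind a 1,3-dipolar cycloaddition of a sulfine (a thiocarbonyl oxide) to an alkyne: -57.5 kcal/mol, 30%; 195 steps of the kind a rearrangement of an isocyanide to a nitrile: -19.3 kcal/mol, 61%; this step's own class, 32 steps: +22.7 kcal/mol, 52%. Of every 100 steps of this step's class 97 have the bond in C4-C5's place further along at the saddle point, 0 the one in C1-C6's place, and in 3 the two are level or no call can be made; in this step C4-C5 is the further along. At the more reliable ωB97M-V/def2-TZVP the median reaction energy for the 1,3-dipolar cycloaddition of a sulfine to an alkyne would be about -50 kcal/mol in place of -57.5 kcal/mol.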